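`CC[NH:1][NH:6][CH2:4][CH2:7]C`

The bonds to be made and broken, C7-H1 on the one side, C4-C7 and N1-H1 on the other, carry the labels of their non-hydrogen atoms in the reaction as drawn: `CC[NH:1][NH:6][CH2:4][CH2:7]C>>CC/[N:1]=[NH+:6]\[CH2-:4].C[CH3:7]`. A carbon-hydrogen bond forms, a carbon-carbon bond breaks, a hydrogen-nitrogen bond breaks and a nitrogen-nitrogen single bond becomes a double bond: this pattern the step shares with the other members of its class, steps that start from one molecule, all from a public data set, all recomputed at one level. Of a structure only the changing bonds, and which of them have an atom in common, decide on membership; 10 non-hydrogen atoms is the largest member's size.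

What is the starting molecule? It is a hydrazine, `C[CH2:7][CH2:4][NH:6][NH:1]CC`, whose two nitrogens are joined by the single bond N6-N1. N1 bears an ethyl group and H1. N6 bears one hydrogen and C4, the end carbon of a propyl chain. C4 is joined to C7, and C7 bears two hydrogens and a methyl group.

Where is the molecule taken apart? C4-C7 breaks, which cuts the propyl chain between its two methylene carbons. N1-H1 breaks and C7-H1 forms, so the former H1 now stands on C7. C7 and its methyl group make up ethane, `CC`.

What is new in the other product, `[CH2-:4]/[NH+:6]=[N:1]\CC`? N6-N1 rises to a double bond. N6 now bears a formal positive charge, and C4, a methylene end, a formal negative charge.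

Which atoms take part at the saddle point? There N1, N6, C4, C7 and H1, the reacting atoms, form a ring of five atoms.

In this class one molecule passes through the saddle point; its barriers here are measured from the minimum at the reactant end of the path, at B3LYP-D3(BJ)/def2-SVP, gas phase, on that level's own geometries and harmonic frequencies. To the electronic barrier is added the change in zero-point energy, the energy that a molecule's vibrations keep even at absolute zero. With zero-point energy the barrier of this step reads 66.7 kcal/mol, in electronic energy 72.0 kcal/mol: they differ by the correction, -5.3 kcal/mol. -5.3 kcal/mol is the median correction over 51 of the class's steps, and -6.0 kcal/mol to -4.7 kcal/mol holds four in five of them; the step told here lies inside that range. The rule to carry over: electronic barrier less 5.3 kcal/mol gives the barrier with zero-point energy, within 0.7 kcal/mol for at least four in five counted steps. Applied here the rule yields 66.7 kcal/mol, the calculation 66.7 kcal/mol; that leaves 0.0 kcal/mol, which is inside the margin.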